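How high is the barrier of this step, and which of its numbers should I quote?

Start with the drawing, `COC(=O)[C:2](C#N)=[N+:7]=[N-:9].C[C:4]#[C:8]C=O>>COC(=O)[C@@:2]1(C#N)[N:7]=[N:9][C:4](C)=[C:8]1C=O`: C2 carries the ester group and the cyano group, C4 carries the methyl group, and C8 carries the aldehyde group. C2-C8 and N9-C4 are the two bonds that form, and the product ring holds C2, N7, N9, C4 and C8. As drawn, from left to right, this step is a 1,3-dipolar cycloaddition of a diazo compound to an alkyne.

From the structures alone, one would expect the two groups on C2 to pull the frontier orbitals of the diazo compound down and make C2 a poor nucleophile. The forecaster mistakenly reasoned that the aldehyde group would make C8 the electrophilic end of the alkyne; that end is in fact the far carbon, C4. The forecaster concluded that pairing C2 with C8 would bring the transition state scant help from charge transfer and push the barrier up. The forecaster reasoned that trading the pi bonds for two new sigma bonds would release energy. It thought that the two groups on C2 would stabilise the starting diazo compound and take part of that release back.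

One convention comes ahead of any energy: barriers are counted from the separated molecules; unless something else is named they are given in electronic energy, in the gas phase, at ωB97M-V/def2-TZVP//B3LYP-D3(BJ)/def2-SVP. The saddle point stands at a 20.1 kcal/mol barrier in electronic energy above the separated molecules at ωB97M-V/def2-TZVP//B3LYP-D3(BJ)/def2-SVP in the gas phase. The blind forecast of 23.0 kcal/mol for the barrier in electronic energy above the separated molecules at ωB97M-V/def2-TZVP//B3LYP-D3(BJ)/def2-SVP in the gas phase was 2.9 kcal/mol too high.

Now walk up the ladder of energies. First comes a 20.8 kcal/mol barrier in electronic energy with zero-point energy above the separated molecules at ωB97M-V/def2-TZVP//B3LYP-D3(BJ)/def2-SVP in the gas phase. The next rung is a 20.3 kcal/mol barrier in enthalpy above the separated molecules at ωB97M-V/def2-TZVP//B3LYP-D3(BJ)/def2-SVP in the gas phase. Then we reach a 34.2 kcal/mol barrier in free energy (harmonic, 1 atm) above the separated molecules at ωB97M-V/def2-TZVP//B3LYP-D3(BJ)/def2-SVP in the gas phase. Its partner with the low-mode treatment is a 34.7 kcal/mol barrier in free energy (low modes after Grimme, 1 atm) above the separated molecules at ωB97M-V/def2-TZVP//B3LYP-D3(BJ)/def2-SVP in the gas phase.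

For dissolved species, the standard state of a free energy is a reference of fixed molar concentration, where a gas takes a fixed pressure. On that reference the harmonic figure is a 32.3 kcal/mol barrier in free energy (harmonic, 1 M) above the separated molecules at ωB97M-V/def2-TZVP//B3LYP-D3(BJ)/def2-SVP in the gas phase. The low-mode figure is a 32.8 kcal/mol barrier in free energy (low modes after Grimme, 1 M) above the separated molecules at ωB97M-V/def2-TZVP//B3LYP-D3(BJ)/def2-SVP in the gas phase.

Now, where does the step lead? The path ends with a reaction energy of -37.4 kcal/mol in electronic energy between the minima at the two ends of the path at ωB97M-V/def2-TZVP//B3LYP-D3(BJ)/def2-SVP in the gas phase. The same path also carries a reaction energy of -31.9 kcal/mol in electronic energy between the minima at the two ends of the path at B3LYP-D3(BJ)/def2-SVP in the gas phase. The separated sides stand at a reaction energy of -44.3 kcal/mol in electronic energy between the separate, relaxed molecules of the two sides at ωB97M-V/def2-TZVP//B3LYP-D3(BJ)/def2-SVP in the gas phase. The blind forecast of -34.0 kcal/mol for the reaction energy in electronic energy between the separate, relaxed molecules of the two sides at ωB97M-V/def2-TZVP//B3LYP-D3(BJ)/def2-SVP in the gas phase was 10.3 kcal/mol too high.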